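`O=c1o[cH:1][c:9](Cl)[cH:2][cH:6]1.CS[C:7]#[CH:5]`

Notes to self on this step. Two bonds have to be made, C6-C5 and C1-C7, and the drawing has no bond that breaks outright. The reaction as drawn: `O=c1o[cH:1][c:9](Cl)[cH:2][cH:6]1.CS[C:7]#[CH:5]>>CS[C:7]1=[CH:5][C@@H:6]2C(=O)O[C@H:1]1[C:9](Cl)=[CH:2]2`. The step drawn here, read from left to right, is a Diels-Alder reaction of a 2-pyrone with an alkyne.

Left side. The pyrone `O=c1[cH:6][cH:2][c:9](Cl)[cH:1]o1` is a ring of six atoms. Going round from the carbonyl carbon: the ring oxygen, C1, C9, C2, C6, and back to the carbonyl carbon. C1 carries a hydrogen and is bonded to the ring oxygen. C9 carries the chlorine. C2 and C6 each carry a hydrogen, and C6 is bonded to the carbonyl carbon. The alkyne `[CH:5]#[C:7]SC` has two carbons to offer: C7 bears the methylthio group and C5 bears a hydrogen.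

Right side. In `CS[C:7]1=[CH:5][C@H:6]2[CH:2]=[C:9](Cl)[C@@H:1]1OC2=O`, C5 is joined to C6 and C7 is joined to C1, so the carbon with the sulfur ends up bonded to the carbon that holds the ring oxygen. The carbonyl carbon stays on C6, the ring oxygen stays on C1, and the chlorine stays on C9. Writing the pyrone ring with alternating bonds, C9-C1 drops to a single bond, C6-C2 drops to a single bond, and C2-C9 rises to a double bond. On the alkyne side, C5-C7 drops to a double bond.

Conventions for these notes: the bond orders are of Wiberg's kind, in the IAO basis. What follows is electronic energy at B3LYP-D3(BJ)/def2-SVP in the gas phase wherever nothing else is named, with each barrier counted from the complex of the two partners.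

Now the path, watching C6-C5 and C1-C7 on the climb. 24% into the stretch of the path in which the bonds change, the electronic energy at B3LYP-D3(BJ)/def2-SVP in the gas phase stands at 19.4 kcal/mol above the complex of the two partners; C6-C5 is 2.40 Å long (bond order 0.16), C1-C7 is 2.43 Å long (0.15).

Where does the transition state lie? The transition state comes at 40% of the stretch of the path in which the bonds change. The climb to that transition state comes to a barrier of 22.2 kcal/mol in electronic energy above the complex of the two partners at B3LYP-D3(BJ)/def2-SVP in the gas phase. Beside it stands a barrier of 24.7 kcal/mol in electronic energy above the complex of the two partners at ωB97M-V/def2-TZVP//B3LYP-D3(BJ)/def2-SVP in the gas phase.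

Which of C6-C5 and C1-C7 has come further at the transition state? At the transition state, C6-C5 and C1-C7 are about equally far along.

How far have the bond changes come there, taken as an average? Judged by how far the bond changes have come at the transition state, 32% on average (under 40% early, over 60% late), the transition state is early; the per cent of the stretch says where it lies on the way, which is another measure.

And over the whole path, do C6-C5 and C1-C7 change together or one after the other? Along the path C6-C5 and C1-C7 change together.

Past the saddle point, look again at the pair C6 and C5 and the pair C1 and C7. 77% into the stretch of the path in which the bonds change, the electronic energy at B3LYP-D3(BJ)/def2-SVP in the gas phase stands at 0.7 kcal/mol below the complex of the two partners; C6-C5 is 1.87 Å long (bond order 0.77), C1-C7 is 1.84 Å long (0.78).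

The point at 77% of that stretch is not the path's end: its energy stands 34.7 kcal/mol above the minimum at the product end of the path. The calculation gives a reaction energy of -35.4 kcal/mol in electronic energy between the minima at the two ends of the path at B3LYP-D3(BJ)/def2-SVP in the gas phase.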